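`O=[c:2]1[o:8][c:1](-c2ccc(Br)cc2)[n:6][s:7]1`

You have two bonds to break here, C1-O8 and S7-C2, and you can find both in this step: `O=[c:2]1[o:8][c:1](-c2ccc(Br)cc2)[n:6][s:7]1>>O=[C:2]=[O:8].Brc1ccc([C:1]#[N+:6][S-:7])cc1`. The step drawn here, read from left to right, is a loss of carbon dioxide from a 1,3,4-oxathiazol-2-one to a nitrile sulfide. What do you have on the left? One molecule, built on a five-membered ring of two carbons, one oxygen, one nitrogen and one sulfur. Walk it with the labels: C2 is bonded to O8 and S7, O8 to C1, C1 to N6, and N6 to S7. What sits outside the ring? C2 carries an unlabelled carbonyl oxygen, and C1 carries a phenyl ring with a bromine para to C1. And on the right? You find two molecules. One is `O=[C:2]=[O:8]`, with C2 between O8 and the former carbonyl oxygen and a double bond to each of them. C2-O8 gains double-bond character. The other is `[S-:7][N+:6]#[C:1]c1ccc(Br)cc1`, where C1-N6 is drawn as a triple bond and S7 is the end atom of the chain. N6 carries a formal plus charge, and S7 carries a formal minus charge. Are any bonds new? None joins two atoms that were apart on the left. Reaction energies are differences between the separate, relaxed molecules of the two sides; the comparison is of electronic energies in the gas phase; the geometries come from B3LYP-D3(BJ)/def2-SVP and stay the same at both levels. From B3LYP-D3(BJ)/def2-SVP to B3LYP-D3(BJ)/def2-TZVP this step's reaction energy goes from 14.8 kcal/mol to 11.9 kcal/mol; the shift is -2.9 kcal/mol. Among the 261 steps counted for this class, the median shift is -2.9 kcal/mol, with eight of ten between -3.2 kcal/mol and -2.2 kcal/mol; this step, one of those counted, lies inside that span. As to a further step of the class, the estimate of the reaction energy at B3LYP-D3(BJ)/def2-TZVP is the value at B3LYP-D3(BJ)/def2-SVP less 2.9 kcal/mol; 0.7 kcal/mol is the margin, that span's farthest reach from its median; the margin tells how well the one level can stand in for the other in this class, not how accurate either is. On this step 14.8 kcal/mol less 2.9 kcal/mol gives 11.9 kcal/mol, which is the value computed at B3LYP-D3(BJ)/def2-TZVP to the tenth. B3LYP-D3(BJ)/def2-TZVP puts this step's reaction energy too low: on the same geometries ωB97M-V/def2-TZVP gives +22.4 kcal/mol.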